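`Fc1ccc([C:5]#[N+:2][CH2-:9])cc1.CS[C:7]#[CH:6]>>CS[C:7]1=[CH:6][C:5](c2ccc(F)cc2)=[N:2][CH2:9]1`

`Fc1ccc([C:5]#[N+:2][CH2-:9])cc1.CC[C:7]#[CH:6]>>CC[C:7]1=[CH:6][C:5](c2ccc(F)cc2)=[N:2][CH2:9]1`

The two reactions drawn here belong to one class: read from left to right, each is a 1,3-dipolar cycloaddition of a nitrile ylide to an alkyne.

One swap between the two drawings: the methylthio member has a methylthio group on C7, the ethyl member an ethyl group on C7. Everything else is the same, atom for atom. Shared partner, the nitrile ylide: a chain C5, N2, C9, with a triple bond between C5 and N2, a formal plus on N2, a formal minus on the methylene carbon C9, and a fluorophenyl ring on C5, fluorine para. The other partner in each member is a terminal alkyne: C6 carries the hydrogen, C7 carries the varied group. Two bonds form, the same pair in both members: C5-C6 and C9-C7. No bond breaks. C6-C7, triple in the alkyne, is a double bond in the product, and the triple bond between C5 and N2 is a double bond there as well. The varied group sits directly on a reacting atom: C7 is the atom that takes on the new bond to C9. In the methylthio member sulfur is the atom attached to C7; in the ethyl member, a methylene carbon. Each product has a five-membered ring with one nitrogen. In it C9 is a methylene linking N2 and C7, and the fluorophenyl ring remains on C5.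

Either member's barrier starts from the separated molecules; the geometries come from B3LYP-D3(BJ)/def2-SVP for both kinds of energy, the harmonic frequencies from the same level; at 1.0 kcal/mol or less a gap counts as too close to call; the numbers compared are barriers at B3LYP-D3(BJ)/def2-SVP in the gas phase; zero-point-corrected means that the zero-point energy of the harmonic vibrations is added to the electronic energy.

In electronic energy, the methylthio member has a barrier of 2.3 kcal/mol and the ethyl member one of 7.1 kcal/mol; between the two lies a gap of 4.8 kcal/mol, the methylthio member being the lower.

The barriers in the zero-point-corrected energy are 2.8 kcal/mol for the methylthio member and 7.7 kcal/mol for the ethyl member: the two lie 4.9 kcal/mol apart, and the methylthio member has the lower barrier.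

With the change of the kind of energy the methylthio member's barrier moves by +0.5 kcal/mol and the ethyl member's by +0.6 kcal/mol; taken as the ethyl member's barrier less the methylthio member's, the gap is +4.8 kcal/mol in electronic energy and +4.9 kcal/mol in the zero-point-corrected energy, a move of 0.1 kcal/mol.

Across 242 counted pairs of 245 reactions in this class, barriers move by 0.9 kcal/mol in the median, gaps by 0.2 kcal/mol, each taken without its sign; in eight of ten pairs the gap moves by 0.4 kcal/mol at most; of the 167 pairs with a called gap in electronic energy the order is the same in the zero-point-corrected energy for 161, the other way round for none and too close to call for 6; the class's count takes in this pair too.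

Should a further pair of this class come up, what the gap is in electronic energy serves as the estimate in the zero-point-corrected energy, and eight of ten stay within 0.4 kcal/mol of that; the barriers themselves move at least twice as far: 0.9 kcal/mol in the median against 0.2 kcal/mol; these numbers are on the change of the kind of energy alone, not on how true the harmonic treatment is.

This pair's own move of the gap, 0.1 kcal/mol, lies within the 0.4 kcal/mol that covers eight cases of ten; the pair's order holds: the methylthio member has the lower barrier in electronic energy and in the zero-point-corrected energy.

How often such an estimate holds was counted on some computed cases of the class; for further cases it may hold less often.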